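Exam question: how high is the barrier of the step `C[C:9](C)([C:6](=[O:5])[O-:3])[C:2](c1ccccc1Cl)=[O:7]>>C[C:9](C)=[C:2](c1ccccc1Cl)[O-:7].[C:6](=[O:5])=[O:3]`, and which numbers can stand for it?

The bond that has to break is C6-C9, and the drawing joins no pair of atoms that was apart in the reactant. In the reactant, C9 is a quaternary centre carrying two methyl groups and standing between the carboxylate carbon C6 and the ketone carbon C2, which bears the chlorophenyl ring. C6 departs with O3 and O5 as carbon dioxide, so O3-C6 rises to a double bond. C9 stays attached to C2, and C9-C2 rises to a double bond. C2-O7 drops to a single bond. The formal negative charge stands on O3 in the reactant and on O7 in the product.

The step drawn here, read from left to right, is a loss of carbon dioxide from a beta-keto carboxylate.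

Three questions are open. How high does the saddle point stand above the reactant? Does that height change when the energy comes from another level on the same structures? And what does the choice of medium do to it?

To fix the terms, energies are given in electronic energy at ωB97M-V/def2-TZVP//B3LYP-D3(BJ)/ma-def2-SVP (with p functions on hydrogen) in a conductor-like polarizable continuum model of water and a barrier is counted from the reactant at its lowest located minimum, unless something else is named; the geometries were optimised in that medium too. The calculation finds a barrier of 20.3 kcal/mol at ωB97M-V/def2-TZVP//B3LYP-D3(BJ)/ma-def2-SVP (with p functions on hydrogen) in a conductor-like polarizable continuum model of water, in electronic energy, above the reactant at its lowest located minimum.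

The same saddle point can be quoted at other levels. Level after level on the same structures (the saddle point and the minima on both sides, from B3LYP-D3(BJ)/ma-def2-SVP (with p functions on hydrogen)), the barrier in electronic energy above the reactant at its lowest located minimum in a conductor-like polarizable continuum model of water reads 18.5 kcal/mol at B3LYP-D3(BJ)/ma-def2-SVP (with p functions on hydrogen), 18.0 kcal/mol at PBE0-D3(BJ)/def2-TZVP, 19.5 kcal/mol at ωB97X-D/def2-TZVP and 20.3 kcal/mol at ωB97M-V/def2-TZVP.

The medium comes next, and three continuum media can be set side by side on identical structures. In the calculation, going from the gas phase to a conductor-like polarizable continuum model of dichloromethane at B3LYP-D3(BJ)/ma-def2-SVP (with p functions on hydrogen), both on the geometries optimised in a conductor-like polarizable continuum model of water, in electronic energy, raises the barrier, counted from the reactant at its lowest located minimum, by 9.2 kcal/mol. Beside that, going from the gas phase to a conductor-like polarizable continuum model of acetonitrile at B3LYP-D3(BJ)/ma-def2-SVP (with p functions on hydrogen), both on the geometries optimised in a conductor-like polarizable continuum model of water, in electronic energy, raises the barrier, counted from the reactant at its lowest located minimum, by 10.2 kcal/mol. For the medium of the geometry, going from the gas phase to a conductor-like polarizable continuum model of water at B3LYP-D3(BJ)/ma-def2-SVP (with p functions on hydrogen), both on the geometries optimised in a conductor-like polarizable continuum model of water, in electronic energy, raises the barrier, counted from the reactant at its lowest located minimum, by 10.4 kcal/mol.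

What remains is where the step leads: the oxyanion at O7 beside carbon dioxide, as drawn. The path carries a 17.4 kcal/mol reaction energy at B3LYP-D3(BJ)/ma-def2-SVP (with p functions on hydrogen) in a conductor-like polarizable continuum model of water, in electronic energy, between the minima at the two ends of the path. It also carries a 17.6 kcal/mol reaction energy at ωB97M-V/def2-TZVP//B3LYP-D3(BJ)/ma-def2-SVP (with p functions on hydrogen) in a conductor-like polarizable continuum model of water, in electronic energy, between the minima at the two ends of the path.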